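The forecaster could see the drawn structures, the list of bonds that change, and the method that would be applied; it could see no energy, no distance and no bond order from the calculation. The reactant is `[H]/[N:3]=[CH:5]/C[CH2:8][NH:4][NH2:7]`, a chain that carries an imine group at one end and a hydrazine group at the other. The products are `C1[CH:5]([NH2:3])[CH2:8]1` and `[H]/[N:7]=[N:4]/[H]`. Read from the drawings, C8-C5 forms and closes a three-membered carbon ring, N3-H7 forms, C8-N4 breaks and N7-H7 breaks. The six atoms N3, C5, C8, N4, N7 and H7 make up the ring of reacting atoms at the transition state.

From these structures the forecaster reasoned toward four quantities. It reasoned that closing a three-membered ring would be an effort that grows as the carbons approach, so that the two carbons should still be well apart at the top of the barrier. The forecaster reasoned that passing a hydrogen from one nitrogen to another should be easy, and it expected H7 to lie near the midpoint between N7 and N3. The forecaster argued that several heavy-atom bonds would have to reorganise at once through an awkward ring, and that the carbon-nitrogen bond to be given up should be an ordinary single bond. It thought that the small ring would push the barrier up, and that the weak nitrogen-nitrogen linkage would pull it down. On the position of the saddle point, the forecaster expected a structure that would look like neither end of the path.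

The geometry comes before the energies. The optimised saddle point shows lengths of 2.08 Å for C8-C5 and 1.13 Å for N3-H7 and 2.19 Å for C8-N4 and 1.51 Å for N7-H7 at the transition state. For reference, the calculation places N7-H7 at 1.03 Å at the reactant end of the path and C8-C5 at 1.52 Å at the product end of the path. To say how far each bond has gone a definition is needed: charges are IAO charges and bond orders are Wiberg bond orders in the IAO basis, at B3LYP-D3(BJ)/def2-SVP. On the carbon-carbon closure, C8-C5 has covered 41% of the way to its product bond order at the transition state. On the hydrogen, N7-H7 has covered 72% of the way to its product bond order, and N7-H7 and N3-H7 are about equally far along at the transition state. Set against the ring closure, N7-H7 is further along than C8-C5 at the transition state. Over the whole set, the four forming and breaking bonds have made 61% of their change in bond order on average at the transition state. As to the form of the path, the path runs in one stage.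

The question of height needs a convention: what follows is electronic energy at ωB97M-V/def2-TZVP on geometries from B3LYP-D3(BJ)/def2-SVP in the gas phase wherever nothing else is named, with each barrier counted from the minimum at the reactant end of the path. The calculation gives a barrier of 79.0 kcal/mol in electronic energy above the minimum at the reactant end of the path at ωB97M-V/def2-TZVP//B3LYP-D3(BJ)/def2-SVP in the gas phase. Across the three methods applied, the same saddle point gives a barrier in electronic energy above the minimum at the reactant end of the path in the gas phase of 68.2 kcal/mol at B3LYP-D3(BJ)/def2-SVP, 78.5 kcal/mol at M06-2X/def2-TZVP and 79.0 kcal/mol at ωB97M-V/def2-TZVP. Between the ends of the path, the calculation gives a reaction energy of 26.3 kcal/mol in electronic energy between the minima at the two ends of the path at ωB97M-V/def2-TZVP//B3LYP-D3(BJ)/def2-SVP in the gas phase.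

The four guesses can now be taken one at a time. On the ring-closing distance, the blind forecast of 2.10 Å for C8-C5 at the transition state came out 0.02 Å too long, which counts as a hit. On the hydrogen's old bond, the forecast of 1.35 Å for N7-H7 came out 0.16 Å too short. On where the saddle point lies, the blind forecast that the transition state would be central does not hold: the transition state is late. On the height, the blind forecast of 45.0 kcal/mol for the barrier in electronic energy above the minimum at the reactant end of the path at ωB97M-V/def2-TZVP//B3LYP-D3(BJ)/def2-SVP in the gas phase came out 34.0 kcal/mol too low.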